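What can be read off the drawings before any energy is named? The 4-nitrophenyl member reacts as `O=[N+]([O-])c1ccc([C:11]2=[CH:3][C@@H:2]3[C:7](C(F)(F)F)=[CH:4][C@H:1]2[C:5](=O)[O:10]3)cc1>>O=[C:5]=[O:10].O=[N+]([O-])c1ccc(-[c:11]2[cH:1][cH:4][c:7](C(F)(F)F)[cH:2][cH:3]2)cc1`, and the methylthio member starts from `CS[C:11]1=[CH:3][C@H:2]2[C:7](C(F)(F)F)=[CH:4][C@@H:1]1[C:5](=O)[O:10]2`. Both starting molecules are bridged lactones: C5 is the carbonyl carbon, bonded to C1 and to O10, and O10 is bonded to C2. C1-C5 and C2-O10 break, carbon dioxide leaves, and the remaining carbon ring becomes a benzene ring. C7 carries the trifluoromethyl group in both members. The one change is the group on C11: a 4-nitrophenyl group in one member, a methylthio group in the other. C11 is bonded to C3 and to C1, and C1 is an atom that loses a bond.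

What might such a group do to the barrier? The forecaster reasoned that C2-O10 would lengthen first and that C2 would develop some positive character. That charge should pass through the C3-C11 double bond onto C11. The forecaster reasoned that the sulfur of the methylthio group would feed electron density into that position. The nitro group of the 4-nitrophenyl member was thought to pull against that demand. The forecaster expected the methylthio member to have the lower barrier, and it guessed a size for the gap.

The level is ωB97M-V/def2-TZVP//B3LYP-D3(BJ)/def2-SVP in the gas phase and the energies are given in electronic energy, unless something else is named; a barrier is counted from the reactant at its lowest located minimum. On the direction of the effect, the blind forecast that the methylthio member would have the lower barrier holds: the barrier in electronic energy above the reactant at its lowest located minimum at ωB97M-V/def2-TZVP//B3LYP-D3(BJ)/def2-SVP in the gas phase for the methylthio member, 17.6 kcal/mol, is lower than that for the 4-nitrophenyl member, 19.1 kcal/mol. The blind forecast of 2.5 kcal/mol for the gap by which the methylthio member would lie below the other, both barriers taken in electronic energy above the reactant at its lowest located minimum at ωB97M-V/def2-TZVP//B3LYP-D3(BJ)/def2-SVP in the gas phase, came out 1.0 kcal/mol too large, which counts as a hit. What, then, does the change of group do to the barrier? The barrier in electronic energy above the reactant at its lowest located minimum at ωB97M-V/def2-TZVP//B3LYP-D3(BJ)/def2-SVP in the gas phase of the methylthio member lies 1.5 kcal/mol below that of the 4-nitrophenyl member.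

What has to be known next is how each transition state looks. The bond orders are of Wiberg's kind, in the IAO basis, at B3LYP-D3(BJ)/def2-SVP. The bond to ask about now is C1-C5, at the atom beside C11. C1-C5 at the transition state of the 4-nitrophenyl member, 1.74 Å, is longer than that bond at the transition state of the methylthio member, 1.70 Å. How far has that bond come? C1-C5 has covered 28% of the way to its product bond order at the transition state of the 4-nitrophenyl member, and C1-C5 has covered 23% of the way to its product bond order at the transition state of the methylthio member.

And the other breaking bond, C2-O10? The two members are about the same in the C2-O10 distance and the share of its change in bond order that C2-O10 has made, all at the transition state. Which of the two bonds has gone further within each member? C2-O10 is further along than C1-C5 at the transition state of the 4-nitrophenyl member, and C2-O10 is further along than C1-C5 at the transition state of the methylthio member. Where on the path do these saddle points lie? The transition state is early in both members.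

Where does the step end? The reaction energy in electronic energy between the separate, relaxed molecules of the two sides at ωB97M-V/def2-TZVP//B3LYP-D3(BJ)/def2-SVP in the gas phase for the 4-nitrophenyl member, -44.1 kcal/mol, and that for the methylthio member, -44.4 kcal/mol, are about the same. One check remains: what do the barriers look like at the level of the geometries themselves? The barrier in electronic energy above the reactant at its lowest located minimum at B3LYP-D3(BJ)/def2-SVP in the gas phase for the methylthio member, 12.4 kcal/mol, is lower than that for the 4-nitrophenyl member, 14.4 kcal/mol.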